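Reading the drawing before anything else: `CCC[C@@H](C)[CH:6]=[O+:3][BH3-:4]>>CCC[C@@H](C)[CH2:6][O:3][BH2:4]`. C6 is a formyl carbon: it bears one hydrogen and a saturated carbon, and that saturated carbon carries a methyl group, a propyl group and a hydrogen. O3 stands between C6 and B4, double-bonded to C6 and drawn with a formal positive charge. B4 bears three hydrogens, one of them H4, and a formal negative charge. The reactant is the Lewis adduct of this branched aldehyde and borane, with the aldehyde oxygen bonded to boron. C6 and B4 are both bonded to O3, and the hydrogen H4 moves between these two atoms. In this one step B4-H4 breaks, H4-C6 forms, and C6-O3 drops to a single bond. The product is an alkoxyborane: C6 now bears two hydrogens, B4 bears two hydrogens, and neither O3 nor B4 carries a formal charge.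

For this reaction's class there is a card (a summary in numbers, counted over reactions of one class), made from 37 reactions that we computed ourselves; as drawn, each is a hydride shift from boron to carbon in the Lewis adduct of a borane and a carbonyl compound; without exception they start from the adduct of an aldehyde whose formyl group stands on a saturated carbon, and borane or dimethylborane, and have their barrier counted from that adduct, not from the free reactants. Energies are electronic energies at ωB97M-V/def2-TZVP//B3LYP-D3(BJ)/def2-SVP in the gas phase; a barrier counts from the minimum at the reactant end of the path. The barriers on the card centre on a median of 13.3 kcal/mol and, for eight of ten, stay between 11.0 kcal/mol and 14.1 kcal/mol. With each member left out in turn, the median of the others misses its barrier by 0.9 kcal/mol on the mean and comes within two kcal/mol for 86% of them. Estimated from the other members alone, this reaction's barrier is 13.3 kcal/mol. This reaction's calculated barrier is 13.4 kcal/mol. Held against the range that eight in ten of the card's barriers fill, this barrier lies inside it. The estimate is 0.1 kcal/mol too low; this miss is smaller than the card's mean error, 0.9 kcal/mol. At the saddle point, in eight of ten of the card's reactions H4-C6 measures between 1.94 Å and 2.12 Å; the card's estimate is 2.07 Å, the calculated length 2.11 Å; in eight of ten of the card's reactions B4-H4 measures between 1.24 Å and 1.26 Å; the card's estimate is 1.24 Å, the calculated length 1.24 Å.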